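In `C[C:9]1=[CH:6][S:8][C@H:2]1c1ccc([N+](=O)[O-])cc1>>C/[C:9]([CH:6]=[S:8])=[CH:2]\c1ccc([N+](=O)[O-])cc1` the bond that has to break is S8-C2, and no bond forms between atoms that were apart. The reactant `C[C:9]1=[CH:6][S:8][C@H:2]1c1ccc([N+](=O)[O-])cc1` carries a four-membered ring that holds one sulfur atom, and the product `C/[C:9]([CH:6]=[S:8])=[CH:2]\c1ccc([N+](=O)[O-])cc1` has lost that ring. S8-C6 rises to a double bond, C9-C2 rises to a double bond, and C6-C9 drops to a single bond. C9 keeps its methyl group and C2 keeps the benzene ring with the nitro group, while S8 ends with C6 as its sole neighbour.

The step drawn here, read from left to right, is a four-electron ring opening of a 2H-thiete.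

How high is the barrier to this change? Unless something else is named, barriers are counted from the reactant at its lowest located minimum and given in electronic energy, in the gas phase, at ωB97M-V/def2-TZVP//B3LYP-D3(BJ)/def2-SVP. On that count the calculation gives a 28.0 kcal/mol barrier at ωB97M-V/def2-TZVP//B3LYP-D3(BJ)/def2-SVP in the gas phase, in electronic energy, above the reactant at its lowest located minimum.

What becomes of that figure when the molecule's vibrations enter? Zero-point energy is the vibrational energy that a molecule retains even in its lowest vibrational state. With that term included, the step has a 26.9 kcal/mol barrier at ωB97M-V/def2-TZVP//B3LYP-D3(BJ)/def2-SVP in the gas phase, in electronic energy with zero-point energy, above the reactant at its lowest located minimum. At the level of the geometries, at B3LYP-D3(BJ)/def2-SVP in the gas phase, electronic energy with zero-point energy in place of electronic energy lowers the barrier, counted from the reactant at its lowest located minimum, by 1.1 kcal/mol.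

And with enthalpy? Here the step shows a 26.9 kcal/mol barrier at ωB97M-V/def2-TZVP//B3LYP-D3(BJ)/def2-SVP in the gas phase, in enthalpy, above the reactant at its lowest located minimum.

Where does free energy place it? The harmonic treatment yields a 26.0 kcal/mol barrier at ωB97M-V/def2-TZVP//B3LYP-D3(BJ)/def2-SVP in the gas phase, in free energy (harmonic, 1 atm), above the reactant at its lowest located minimum. At the level of the geometries, at B3LYP-D3(BJ)/def2-SVP in the gas phase, free energy (harmonic, 1 atm) in place of electronic energy lowers the barrier, counted from the reactant at its lowest located minimum, by 2.0 kcal/mol.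

What does the treatment of the low modes do? The saddle point now stands at a 26.6 kcal/mol barrier at ωB97M-V/def2-TZVP//B3LYP-D3(BJ)/def2-SVP in the gas phase, in free energy (low modes after Grimme, 1 atm), above the reactant at its lowest located minimum. At the level of the geometries, at B3LYP-D3(BJ)/def2-SVP in the gas phase, free energy (low modes after Grimme, 1 atm) in place of electronic energy lowers the barrier, counted from the reactant at its lowest located minimum, by 1.4 kcal/mol.

Does the standard state change anything? The two treatments now read as a 26.0 kcal/mol barrier at ωB97M-V/def2-TZVP//B3LYP-D3(BJ)/def2-SVP in the gas phase, in free energy (harmonic, 1 M), above the reactant at its lowest located minimum, and a 26.6 kcal/mol barrier at ωB97M-V/def2-TZVP//B3LYP-D3(BJ)/def2-SVP in the gas phase, in free energy (low modes after Grimme, 1 M), above the reactant at its lowest located minimum.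

What happens when the structures stay and the method changes? One set of structures, the saddle point and the minima on both sides as optimised at B3LYP-D3(BJ)/def2-SVP, gives a barrier in electronic energy above the reactant at its lowest located minimum in the gas phase of 20.0 kcal/mol at B3LYP-D3(BJ)/def2-SVP, 19.0 kcal/mol at B3LYP-D3(BJ)/6-31G(d), 19.9 kcal/mol at B3LYP-D3(BJ)/def2-TZVP, 27.3 kcal/mol at M06-2X/def2-TZVP and 28.0 kcal/mol at ωB97M-V/def2-TZVP.

How does each of these stand against the level of the geometries? From B3LYP-D3(BJ)/def2-SVP to B3LYP-D3(BJ)/6-31G(d)//B3LYP-D3(BJ)/def2-SVP the barrier, counted from the reactant at its lowest located minimum, moves by 1.0 kcal/mol: the two values count as about the same; both barriers are in electronic energy in the gas phase. From B3LYP-D3(BJ)/def2-SVP to B3LYP-D3(BJ)/def2-TZVP//B3LYP-D3(BJ)/def2-SVP the barrier, counted from the reactant at its lowest located minimum, moves by 0.1 kcal/mol: the two values count as about the same; both barriers are in electronic energy in the gas phase. From B3LYP-D3(BJ)/def2-SVP to M06-2X/def2-TZVP//B3LYP-D3(BJ)/def2-SVP the barrier, counted from the reactant at its lowest located minimum, rises by 7.3 kcal/mol; both barriers are in electronic energy in the gas phase.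

Where does the step lead?

The step has a 1.1 kcal/mol reaction energy at ωB97M-V/def2-TZVP//B3LYP-D3(BJ)/def2-SVP in the gas phase, in electronic energy, between the minima at the two ends of the path.

The path shows a -6.5 kcal/mol reaction energy at B3LYP-D3(BJ)/def2-SVP in the gas phase, in electronic energy, between the minima at the two ends of the path.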